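Question: in the step `c1c(c2c(n1[C@@H]1O[C@@H]([C@@H:1]([C@@:3]1(C)[O:6][C:8](=[O:2])C)O)CO)ncnc2N)-c1oc2ccccc2c1>>[OH:2][C:8](=[O:6])C.n1c(c2c(n([C@@H]3O[C@H](CO)[C:1](O)=[C:3]3C)cc2-c2cc3c(cccc3)o2)nc1)N`, which bonds change, what do they look like at the saddle point, and how large is the barrier?

The reactant is built on a saturated five-membered ring with one oxygen atom. C3 and C1 are neighbours in this ring. C3 carries a methyl group and the acetate oxygen O6, and its other ring neighbour bears a heterocyclic ring system through a nitrogen atom. C1 carries a hydroxyl group and the hydrogen H1, and its other ring neighbour bears the hydroxymethyl group. In the acetate, C8 carries a methyl group, the carbonyl oxygen O2 and O6.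

The drawing shows a loss of acetic acid from an acetate.

Comparing the two sides of the drawn reaction gives the bonds. O2-H1 forms, O6-C3 breaks and C1-H1 breaks. C8-O2 falls to a single bond, C8-O6 becomes a double bond, and C3-C1 turns into a double bond. In the acetic acid, O2 carries the former H1 and O6 is the carbonyl oxygen. In the product ring, C3 keeps its methyl group and C1 keeps its hydroxyl group, and a double bond joins the two.

The open questions concern the transition state. How far apart are O6 and C3 there? Where does H1 stand between C1 and O2? What bond orders do the bonds named above have?

On the reactant side, the two bonds that break have O6-C3 at 1.46 Å at the reactant end and a C1-H1 distance of 1.10 Å at the path's start. The saddle point shows lengths of 1.42 Å for O2-H1 and 2.15 Å for O6-C3 and 1.23 Å for C1-H1. The bond that forms comes to an O2-H1 distance of 0.98 Å at the path's product end.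

Throughout, GFN2-xTB yielded the bond orders, of Wiberg's kind. The two bonds to H1 have a bond order of 0.28 for O2-H1 at the saddle point and a bond order of 0.55 for C1-H1. The bond between O6 and C3 shows a bond order of 0.24 for O6-C3. Within the acetate unit, the two carbon-oxygen bonds show a bond order of 1.42 for C8-O2 and a bond order of 1.49 for C8-O6. The ring bond between the two carbons that lose their substituents shows a bond order of 1.27 for C3-C1.

That leaves the energies. For these, numbers mean gas-phase electronic energy, counted from the minimum at the start of the path. The origin of energies and geometries is the neural network potential OrbMol v2. The potential was trained to match ωB97M-V/def2-TZVPD. Electronic energies were corrected by a small network taught on like steps at the potential's target DFT level. How high does the barrier lie, and where does the step lie in energy? The computation returns an activation barrier of 52.4 kcal/mol. For the step as a whole, it has a reaction energy that comes to 5.9 kcal/mol from one end of the path to the other, where the products stay together as one complex. The barrier is that of a single initial conformer. Electronic energies contain no zero-point energy, and a hydrogen moves in this step. The drawing leaves out a hydrogen bond from a hydroxyl hydrogen to O2, present at the start.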